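The fluoro member is `C[C:7]1=[C:5](F)[CH2:4][C:6](=[O:3])[CH2:2]1>>C[C:7]([C:5](F)=[CH2:4])=[CH2:2].[C-:6]#[O+:3]` and the cyclopentyl member is `C[C:7]1=[C:5](C2CCCC2)[CH2:4][C:6](=[O:3])[CH2:2]1>>C[C:7]([C:5](C1CCCC1)=[CH2:4])=[CH2:2].[C-:6]#[O+:3]`. As drawn, from left to right, either reaction is a cheletropic loss of carbon monoxide from a cyclic ketone to a diene.

One change separates the two reactants: C5 carries a fluorine atom in the fluoro member and a cyclopentyl ring, bound through one of its carbons, in the cyclopentyl member. Everything else in the drawing is shared. Each reactant is a five-membered cyclic ketone with one double bond in the ring. Going round that ring: C6 is the carbonyl carbon, double-bonded to O3; C4 and C2 are the methylene carbons on either side of it; C5 and C7 are the two alkene carbons, and C7 bears a methyl group. Two bonds break, C4-C6 and C2-C6, and no new bond forms between separate atoms. In the four-carbon chain left behind, C4-C5 rises to a double bond, C7-C2 rises to a double bond, and C5-C7 drops to a single bond; in the departing carbon monoxide, C6-O3 rises to a triple bond. C5 is at neither end of a breaking bond: it is bonded directly to C4, an end of C4-C6, and stands two bonds from C6. The changed group therefore sits next to a reacting atom. The products are carbon monoxide, made of C6 and O3, and an open-chain diene with methylene ends at C4 and C2, the methyl group still on C7 and the varied group still on C5.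

Both kinds of energy rest on the geometries computed at B3LYP-D3(BJ)/def2-SVP, and the harmonic frequencies are computed there too; either member's barrier starts from the reactant at its lowest located minimum; two barriers that lie 1.0 kcal/mol or less apart count as too close to call; the level B3LYP-D3(BJ)/def2-SVP and the gas phase apply to every barrier here; a free energy here means 298.15 K and an ideal gas at 1 atm for every molecule. In electronic energy one finds a barrier of 54.4 kcal/mol for the fluoro member and of 56.4 kcal/mol for the cyclopentyl member, a gap of 2.0 kcal/mol with the fluoro member as the lower. In free energy the calculation gives 51.0 kcal/mol for the fluoro member and 54.3 kcal/mol for the cyclopentyl member: the fluoro member has the lower barrier, by 3.3 kcal/mol. Between electronic energy and free energy the two barriers move by -3.4 kcal/mol (the fluoro member) and -2.1 kcal/mol (the cyclopentyl member): the gap (the cyclopentyl member's barrier less the fluoro member's) goes from +2.0 kcal/mol to +3.3 kcal/mol and so moves by 1.3 kcal/mol. For the 320 pairs counted in this class, which 264 reactions make up, a single barrier moves by a median of 3.0 kcal/mol, the gap of a pair by a median of 0.3 kcal/mol, signs left aside; eight of ten gaps stay within 0.8 kcal/mol; of the 131 pairs whose gap is called in electronic energy, the order in free energy is the same in 111, the reverse in none and too close to call in 20; this pair is one of those counted. Turning to a further pair of the class, the gap in electronic energy stands for the gap in free energy, give or take 0.8 kcal/mol in eight cases of ten; a barrier by itself moves by 3.0 kcal/mol in the median, at least twice as far as a gap (0.3 kcal/mol); these numbers leave aside how near the harmonic treatment comes to the truth. With 1.3 kcal/mol, the move of this pair's gap lies beyond the allowance of 0.8 kcal/mol; the order of the two holds, with the fluoro member the lower in electronic energy as in free energy.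

How often such an estimate holds was counted on some computed cases of the class; for further cases it may hold less often.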